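`CC[C:8]#[C:2][CH2:9][B:7](OC)OC.[CH2:1]=[O:5]`

A ring of six atoms, C8, C1, O5, B7, C9 and C2, carries the bond changes of the step `CC[C:8]#[C:2][CH2:9][B:7](OC)OC.[CH2:1]=[O:5]>>CC[C:8](=[C:2]=[CH2:9])[CH2:1][O:5][B:7](OC)OC`. The step drawn here, read from left to right, is a propargylboration of an aldehyde, in which the far end of the triple bond takes the carbonyl carbon over a ring of six. One reactant, `CC[C:8]#[C:2][CH2:9][B:7](OC)OC`, is a boronic ester built on an internal alkyne: the methylene carbon C9 links boron B7 to the triple bond C8-C2. The other reactant, `[CH2:1]=[O:5]`, is formaldehyde, with its carbon-oxygen double bond between C1 and O5 and two hydrogens on C1. The product side holds one molecule, `[CH2:9]=[C:2]=[C:8](CC)[CH2:1][O:5][B:7](OC)OC`, an allene that carries a borate ester through a methylene link. Two bonds are new there. C8-C1 forms between the alkyne carbon C8 and the carbonyl carbon of formaldehyde, and B7-O5 forms between boron and the carbonyl oxygen. One bond is gone: C9-B7 breaks, which leaves C9 as a terminal methylene carbon of the allene. Three further bonds change as drawn. C8-C2 goes from a triple to a double bond, C2-C9 rises to a double bond, and O5-C1 drops to a single bond. C2 ends up between the two double bonds of the allene. An ethyl group sits on C8, the carbon that takes C1. Two methoxy groups sit on B7, whose third oxygen on the product side is O5.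

A reaction energy here is the product side's energy less the reactant side's, taken between the separate, relaxed molecules of the two sides; the class is one in which two molecules become one; energies, geometries and harmonic frequencies alike come from B3LYP-D3(BJ)/def2-SVP, gas phase; 298.15 K, every species an ideal gas at 1 atm. This step has an electronic reaction energy of -51.2 kcal/mol; in free energy it stands at -35.6 kcal/mol: a correction of +15.6 kcal/mol. Two molecules end as one, so free motion has turned into vibration: the entropy term alone comes to +12.3 kcal/mol; zero-point energy and thermal enthalpy make up the other +3.3 kcal/mol of the correction. Leaving the class aside and counting all 22,021 computed steps in which two molecules become one, none larger than 28 non-hydrogen atoms, the corrections have their median at +18.1 kcal/mol; +16.1 kcal/mol to +19.7 kcal/mol holds four in five; so a step of no known class is estimated by its electronic reaction energy plus 18.1 kcal/mol, with 2.0 kcal/mol as the margin. The margin is too narrow for some kinds of joining, though, whose correction is only about 15 kcal/mol. In this one class 34 steps are counted: median correction +15.9 kcal/mol, four fifths of them between +14.8 kcal/mol and +16.7 kcal/mol; the step told here stands inside that range. The reaction energy in free energy of a further step of this class is estimated by its electronic reaction energy plus 15.9 kcal/mol, the margin being 1.1 kcal/mol, as far as that range reaches from the median; a margin here is on the correction alone, not on the reaction energy's own accuracy. Worked on this step, the rule by the count of molecules gives -33.1 kcal/mol; computed: -35.6 kcal/mol; 2.5 kcal/mol apart, outside the count's margin of 2.0 kcal/mol. By the class's median, -51.2 kcal/mol plus 15.9 kcal/mol, the estimate for this step is -35.3 kcal/mol: a gap of 0.3 kcal/mol to the computed -35.6 kcal/mol, inside the class's margin of 1.1 kcal/mol; the nearer estimate is the class's.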